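Notes on one step, drawing first: `C=CC[N:4]=[N+:7]=[N-:6].N#Cc1cccc([C:3]#[CH:1])c1>>C=CC[n:4]1[n:7][n:6][cH:1][c:3]1-c1cccc(C#N)c1`. The forecaster thought that both new bonds would form in a single transition state and that they need not form to the same extent.

The step drawn here, read from left to right, is a 1,3-dipolar cycloaddition of an azide to an alkyne. Partner A is `C=CC[N:4]=[N+:7]=[N-:6]`, which bears N4, N6 and N7, and partner B is `[CH:1]#[C:3]c1cccc(C#N)c1`, which bears C1 and C3.

Reading the drawing: N4 carries the allyl group and ends up bonded to C3, the alkyne carbon that carries the cyanophenyl ring. N6 is the far end of the azide chain and ends up bonded to C1, the alkyne carbon with the hydrogen. N7 sits between N4 and N6. N4-C3 and N6-C1 are the two bonds that form, and a ring of five atoms closes.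

The forecaster mistook N6 for the more nucleophilic end of the azide and N4 for the more electrophilic end, though in an azide the substituted nitrogen, here N4, is the more nucleophilic and the terminal one the more electrophilic. From that premise it reasoned that N6 would attack the open terminal carbon C1, and it expected N6-C1 to be the shorter and more developed bond. The aryl group on C3 and the allyl group on N4 should get in the way of N4-C3, which would then be the longer of the two. The forecaster argued that the alkyne would have to bend and the azide would have to give up its linearity before bonding paid off. It thought that the cyano group would help a little, and it inferred its value for the barrier from that. The forecaster pictured a ring with distances well above single-bond length and with clear pyramidalization at the reacting atoms. It concluded that the transition state would be central.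

On to the calculation. The path runs in one stage. The optimised structure has N4-C3 measuring 2.22 Å at the transition state. The forecast of 2.30 Å for N4-C3 proved 0.08 Å too long, which counts as a hit. Over at the terminal carbon, the same structure has N6-C1 measuring 2.13 Å. The forecast of 2.12 Å for N6-C1 proved 0.01 Å too short, which counts as a hit. N6-C1 at the transition state, 2.13 Å, is shorter than N4-C3, 2.22 Å. For scale, the path ends with N4-C3 measuring 1.37 Å at the product end of the path and N6-C1 measuring 1.36 Å.

Now the bonding in that structure. The charges are IAO charges and the bond orders are of Wiberg's kind, in the IAO basis, at B3LYP-D3(BJ)/def2-SVP. The two new contacts carry a bond order of 0.25 for N4-C3 at the transition state and a bond order of 0.33 for N6-C1. Among bonds already present in the partners, the same point carries a bond order of 1.47 for N4-N7, a bond order of 2.11 for N7-N6 and a bond order of 2.49 for C3-C1. N4-C3 stands at 20% of its change in bond order, and N6-C1 stands at 24% of its change in bond order. On average the two forming bonds stand at 22% of their change in bond order. The calculation assigns a synchronicity of 0.92 at the transition state, and at the transition state, N6-C1 and N4-C3 are about equally far along. The blind forecast that the transition state would be central does not hold: the transition state is early.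

On the frontier orbitals, the gap from the HOMO of partner B to the LUMO of partner A at B3LYP-D3(BJ)/def2-SVP, 6.2 eV, is larger than the gap from the HOMO of partner A to the LUMO of partner B at B3LYP-D3(BJ)/def2-SVP, 5.1 eV.

Now the energies. Unless something else is named, an energy here is an electronic energy at M06-2X/def2-TZVP on geometries from B3LYP-D3(BJ)/def2-SVP in the gas phase and a barrier is counted from the complex of the two partners. What does it cost to bend the partners into their saddle-point shapes? The electronic distortion energy of partner B at B3LYP-D3(BJ)/def2-SVP in the gas phase, 8.2 kcal/mol, is smaller than that of partner A, 20.0 kcal/mol. The 20.0 kcal/mol of electronic energy to distort partner A, the 8.2 kcal/mol of electronic energy to distort partner B and the electronic interaction energy of -16.0 kcal/mol between them add up to the barrier of 12.2 kcal/mol in electronic energy above the separated molecules at B3LYP-D3(BJ)/def2-SVP in the gas phase. Over the whole path there is a reaction energy that comes to -65.6 kcal/mol between the minima at the two ends of the path, in electronic energy at M06-2X/def2-TZVP//B3LYP-D3(BJ)/def2-SVP in the gas phase. Finally the height of the step: the calculation arrives at a barrier of 25.4 kcal/mol above the complex of the two partners, in electronic energy at M06-2X/def2-TZVP//B3LYP-D3(BJ)/def2-SVP in the gas phase. The blind forecast of 22.0 kcal/mol for the barrier in electronic energy above the complex of the two partners at M06-2X/def2-TZVP//B3LYP-D3(BJ)/def2-SVP in the gas phase proved 3.4 kcal/mol too low.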